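Let us begin with what the forecaster could see: the two structures, the bonds that change, the level and the medium. What it could not see was any number of the calculation. On the board we write `[NH:5]=[CH2:1].C#[C:9][CH:7](CN)[NH2:4]>>C#[C:9][CH2:1][NH2:5].[H]/[N:4]=[CH:7]\CN`. Partner A is `C#[C:9][CH:7]([NH2:4])CN`, which bears N4, C7, H4 and C9, and partner B is `[CH2:1]=[NH:5]`, which bears C1 and N5.

Let us read the labels. In partner A, C7 is bonded to N4, to the alkyne carbon C9 and to a carbon that carries a second amino group, and H4 is on N4. In partner B, C1 is double-bonded to N5. Going round the drawing, C1-C9 forms and N5-H4 forms, while C7-C9 breaks and N4-H4 breaks. C7-N4 rises to a double bond and C1-N5 drops to a single bond. At the transition state the reacting atoms form a ring of six atoms.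

Now the forecaster's reasoning. The forecaster judged the step roughly thermoneutral and expected a central transition state. The forecaster argued that breaking the carbon-carbon sigma bond should make the transfer costly. It reasoned that the alkyne unit would migrate reluctantly, and it expected a barrier above a hydrogen-only transfer but below a stepwise homolysis. For the geometry the forecaster expected two carbon-carbon partial bonds of similar length, with C7-C9 somewhat shorter than C1-C9.

Now we turn to the calculation. Before any energy goes on the board, we fix the convention: unless something else is named, an energy here is an electronic energy at ωB97M-V/def2-TZVP on geometries from B3LYP-D3(BJ)/def2-SVP in the gas phase, and a barrier is counted from the complex of the two partners. We begin with the overall balance of the step, a reaction energy in electronic energy between the minima at the two ends of the path at ωB97M-V/def2-TZVP//B3LYP-D3(BJ)/def2-SVP in the gas phase that comes to -3.3 kcal/mol. How high is the pass? With the saddle point and the minima on both sides kept as optimised at B3LYP-D3(BJ)/def2-SVP, the barrier in electronic energy above the complex of the two partners in the gas phase comes to 50.5 kcal/mol at B3LYP-D3(BJ)/def2-SVP, 58.8 kcal/mol at M06-2X/def2-TZVP and 62.0 kcal/mol at ωB97M-V/def2-TZVP. The blind forecast of 35.0 kcal/mol for the barrier in electronic energy above the complex of the two partners at ωB97M-V/def2-TZVP//B3LYP-D3(BJ)/def2-SVP in the gas phase lies 27.0 kcal/mol under the calculated value.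

What does the climb ask of each molecule? The transition state demands 53.0 kcal/mol of electronic energy to distort partner A into its transition-state shape at B3LYP-D3(BJ)/def2-SVP in the gas phase. Next on the board goes 18.3 kcal/mol of electronic energy to distort partner B into its transition-state shape at B3LYP-D3(BJ)/def2-SVP in the gas phase. Set against those two stands an electronic interaction energy of -29.0 kcal/mol between the two distorted partners at the transition state at B3LYP-D3(BJ)/def2-SVP in the gas phase.

Now we look at the ring itself. The optimised structure has a single imaginary frequency of 1310i cm-1. Of the stretching of the four forming and breaking bonds in the imaginary mode, N5-H4 makes up 51%. Of the stretching of the four forming and breaking bonds in the imaginary mode, N4-H4 makes up 47%. For the new carbon-carbon link the calculation has C1-C9 at 1.48 Å at the product end of the path and C1-C9 at 1.77 Å at the transition state. The forecast of 2.25 Å for C1-C9 is 0.48 Å longer than the calculated value. For its counterpart the optimised structures have C7-C9 at 1.48 Å at the reactant end of the path and C7-C9 at 1.79 Å at the transition state. The forecast of 2.10 Å for C7-C9 is 0.31 Å longer than the calculated value. H4 stands between the two nitrogens, with N4-H4 at 1.25 Å and N5-H4 at 1.29 Å.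

For the electrons we need one definition: charges are IAO charges and bond orders are Wiberg bond orders in the IAO basis, at B3LYP-D3(BJ)/def2-SVP. On the orbital side, the gap from the HOMO of partner A to the LUMO of partner B at B3LYP-D3(BJ)/def2-SVP, 6.0 eV, is smaller than the gap from the HOMO of partner B to the LUMO of partner A at B3LYP-D3(BJ)/def2-SVP, 8.1 eV. Across the ring, partner A has given up 0.08 e of charge at the transition state, and partner B has taken up 0.08 e of charge at the transition state. The two carbon-nitrogen bonds of the ring show a C7-N4 bond order of 1.33 at the transition state and a C1-N5 bond order of 1.33.

How far has each bond come? Let us take the carbon framework, then the hydrogen. C1-C9 has made 63% of its change in bond order, and C7-C9 has made 40% of its change in bond order. N4-H4 has made 47% of its change in bond order, and N5-H4 has made 46% of its change in bond order. On average the four forming and breaking bonds stand at 49% of their change in bond order, with a synchronicity of 0.91 at the transition state. The blind forecast that the transition state would be central holds: the saddle point is central.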